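`O=[N+]([O-])c1cccc(/[CH:6]=[CH:5]/[CH2:3][O:8][CH:2]=[CH2:9])c1`

The aryl ring of the starting material carries a nitro group meta to the side chain, and the chain is attached to the ring through C6. C6 bears that ring and one hydrogen, and it is double-bonded to C5. C5 is joined to the methylene carbon C3, C3 is joined to the ether oxygen O8, and O8 is joined to C2. C2 in turn is double-bonded to the methylene end C9. The molecule is `O=[N+]([O-])c1cccc(/[CH:6]=[CH:5]/[CH2:3][O:8][CH:2]=[CH2:9])c1`. The six atoms C6, C5, C3, O8, C2 and C9 make up an open chain with a double bond at each end and the carbon-oxygen bond O8-C3 in the middle. The aryl ring stands on one terminus of this chain, C6, while the other terminus, C9, bears only hydrogens.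

The reaction as drawn is `O=[N+]([O-])c1cccc(/[CH:6]=[CH:5]/[CH2:3][O:8][CH:2]=[CH2:9])c1>>O=[N+]([O-])c1cccc([C@H:6]([CH2:9][CH:2]=[O:8])[CH:5]=[CH2:3])c1`. In it C9-C6 forms and O8-C3 breaks. C2-O8 rises to a double bond, C3-C5 rises to a double bond, C9-C2 drops to a single bond and C5-C6 drops to a single bond. The product, `[CH2:3]=[CH:5][C@@H:6]([CH2:9][CH:2]=[O:8])c1cccc([N+](=O)[O-])c1`, is an aldehyde in which C6 is a new stereocentre carrying the aryl ring, a vinyl group and the chain that ends in the aldehyde group.

This change can run along two rival paths. They make and break the same bonds, start from the same reactant and end in the same product, and they go by the names chair and boat. At each transition state the reacting atoms form a ring of six atoms. On the chair path those atoms lie roughly as in the chair form of cyclohexane, and on the boat path roughly as in its boat form.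

The forecaster pictured the six atoms of the chair as staggered around the forming ring, with the partial bonds at the two termini well aligned. The forecaster expected extra repulsion between the termini in the boat, along with eclipsing around the ring. The forecaster judged that the aryl group on C6 could take a pseudoequatorial position in the chair. It thought that the nitro group would act about equally on both shapes and would leave the ordering unchanged. It reasoned that C2 and C9 would hold nothing to offset the penalty of the boat. The forecaster expected that the chair path would have the lower barrier, and that a gap would separate the two paths.

What follows is electronic energy at ωB97M-V/def2-TZVP on geometries from B3LYP-D3(BJ)/def2-SVP in the gas phase, with each barrier counted from the reactant at its lowest located minimum, wherever nothing else is named. Now the ordering of the two barriers. The blind forecast that the chair path would have the lower barrier holds: the barrier in electronic energy above the reactant at its lowest located minimum at ωB97M-V/def2-TZVP//B3LYP-D3(BJ)/def2-SVP in the gas phase on the chair path, 34.2 kcal/mol, is lower than that on the boat path, 38.6 kcal/mol. The blind forecast of 4.0 kcal/mol for the gap by which the chair path would lie below the other, both barriers taken in electronic energy above the reactant at its lowest located minimum at ωB97M-V/def2-TZVP//B3LYP-D3(BJ)/def2-SVP in the gas phase, came out 0.4 kcal/mol too small, which counts as a hit.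

The chair path is favoured over the boat path, of the paths computed. Set side by side, the barrier in electronic energy above the reactant at its lowest located minimum at ωB97M-V/def2-TZVP//B3LYP-D3(BJ)/def2-SVP in the gas phase of the chair path lies 4.4 kcal/mol below that of the boat path. For the overall change, the reaction energy in electronic energy between the reactant and the product, each at its lowest located minimum at ωB97M-V/def2-TZVP//B3LYP-D3(BJ)/def2-SVP in the gas phase on the boat path, -14.6 kcal/mol, and that on the chair path, -14.6 kcal/mol, are about the same.

How do the two transition states compare in their bonds? By bond order is meant the Wiberg bond order in the IAO basis, at B3LYP-D3(BJ)/def2-SVP. The transition state is central in both paths. The two paths are about the same in the mean share of their change in bond order that the two forming and breaking bonds have made and the share of its change in bond order that C9-C6 has made, all at the transition state.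

Take the chair path. O8-C3 has made 60% of its change in bond order at the chair transition state, and O8-C3 is further along than C9-C6 at the chair transition state. Then the boat path. O8-C3 has made 65% of its change in bond order at the boat transition state, and O8-C3 is further along than C9-C6 at the boat transition state. The next quantity is the synchronicity of the two saddle points. The synchronicity at the boat transition state, 0.60, is smaller than that at the chair transition state, 0.68. Finally, the barrier in electronic energy above the reactant at its lowest located minimum at B3LYP-D3(BJ)/def2-SVP in the gas phase on the chair path, 29.1 kcal/mol, is lower than that on the boat path, 32.3 kcal/mol.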